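`N#Cc1cccc([N:9]2[CH2:7][C:8]2(C#N)C#N)c1>>N#Cc1cccc([N+:9](=[CH2:7])[C-:8](C#N)C#N)c1`

`N#C[C:8]1(C#N)[CH2:7][N:9]1c1ccccc1Cl>>N#C[C-:8](C#N)[N+:9](c1ccccc1Cl)=[CH2:7]`

Read from left to right, both reactions drawn here are of one class: each is a ring opening of an aziridine to an azomethine ylide.

One change separates the two structures: the aryl group on N9 is a 3-cyanophenyl ring in the 3-cyanophenyl member and a 2-chlorophenyl ring in the 2-chlorophenyl member. Everything else in the drawings is shared. Each reactant is a three-membered ring made of N9, C7 and C8. C7 is a methylene carbon. C8 carries two cyano groups on that one carbon. N9 has no hydrogen, and its third bond goes to the benzene ring.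

Now the bond changes, told once for both members. C8-C7 breaks, and no new bond forms between separate atoms. N9-C7 rises to a double bond. N9 stays attached to C8, and the ring is open, leaving a chain C7, N9, C8. Formal charges appear as drawn: plus on N9, minus on C8.

Where the change sits: the aryl group hangs directly on N9, the atom bonded to both ends of the breaking bond. The ring is one atom away from C7 and from C8. Within the ring, the cyano group of the 3-cyanophenyl member stands meta to N9, and the chlorine of the 2-chlorophenyl member stands ortho to N9, on the carbon next to the one bearing N9.

Each product is an azomethine ylide: a methylene end on a positive nitrogen that keeps its aryl group, and a negative carbon bearing the two cyano groups.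

Gaps of 1.0 kcal/mol or less are left uncalled; both kinds of energy rest on the geometries computed at B3LYP-D3(BJ)/def2-SVP, and the harmonic frequencies are computed there too; a barrier means, for both members, the height above the reactant at its lowest located minimum; the numbers compared are barriers at B3LYP-D3(BJ)/def2-SVP in the gas phase; for the free energies every molecule counts as an ideal gas at 1 atm and 298.15 K.

In electronic energy one finds a barrier of 25.2 kcal/mol for the 3-cyanophenyl member and of 26.4 kcal/mol for the 2-chlorophenyl member, a gap of 1.2 kcal/mol with the 3-cyanophenyl member as the lower.

In free energy, the 3-cyanophenyl member has a barrier of 23.5 kcal/mol and the 2-chlorophenyl member one of 24.5 kcal/mol; with 1.0 kcal/mol between the two, the barriers are too close to call.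

The barriers move by -1.7 kcal/mol for the 3-cyanophenyl member and by -1.9 kcal/mol for the 2-chlorophenyl member between electronic energy and free energy; taken as the 2-chlorophenyl member's barrier less the 3-cyanophenyl member's, the gap is +1.2 kcal/mol in electronic energy and +1.0 kcal/mol in free energy, a move of 0.2 kcal/mol.

Among 90 counted pairs that 50 reactions of the class form, a single barrier moves by a median of 1.6 kcal/mol, the gap of a pair by a median of 0.1 kcal/mol, signs left aside; eight of ten gaps stay within 0.2 kcal/mol; where the gap is called in electronic energy, in 16 pairs, the order holds in free energy in 14, turns in none and is too close to call in 2; this pair is among those counted.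

Turning to a further pair of the class, carry the gap over from electronic energy to free energy unchanged and allow 0.2 kcal/mol, which covers eight cases of ten; a single barrier is another matter: its median move, 1.6 kcal/mol, is at least twice the gap's, 0.1 kcal/mol; what is counted is what the change of the kind of energy does to a pair's gap, not the error of the harmonic treatment.

With 0.2 kcal/mol, the move of this pair's gap lies within the allowance of 0.2 kcal/mol; the pair's order, called in electronic energy, comes too close to call in free energy.

How often such an estimate holds was counted on some computed cases of the class; for further cases it may hold less often.

With the geometries unchanged, a better level, ωB97M-V/def2-TZVP, gives electronic barriers of 33.4 kcal/mol for the 3-cyanophenyl member and 34.7 kcal/mol for the 2-chlorophenyl member.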